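The step is drawn as `C/C(Br)=[C:9]1/[CH2:8][C:3](=O)[O:2]1>>CC(Br)=[C:9]=[CH2:8].O=[C:3]=[O:2]`. As drawn, from left to right, this step is a loss of carbon dioxide from a 4-alkylidene beta-lactone to an allene. On C9 of the four-membered ring sits an exocyclic double bond to a carbon bearing a methyl group and a bromine atom; C9 also holds the ring oxygen O2 and the methylene carbon C8. C8 carries two hydrogens and is bonded to C3, the carbonyl carbon, whose other ring neighbour is O2. Two bonds break: C8-C3 and O2-C9. C8-C9 rises to a double bond; in the allene, C9 is the central carbon and C8 the methylene end. C3-O2 rises to a double bond, and C3, O2 and the carbonyl oxygen make up carbon dioxide. The structures are the gas-phase ones throughout, and a solvent model is laid on them in single-point calculations; all barriers rest on electronic energies from B3LYP-D3(BJ)/def2-SVP; every barrier is taken from the reactant at its lowest located minimum. In the gas phase this step's barrier is 47.8 kcal/mol; in a conductor-like polarizable continuum model of toluene it is 46.9 kcal/mol: the change of medium shifts the barrier by -0.9 kcal/mol. Taking the 60 counted steps of the class together, the shift of the barrier has -1.1 kcal/mol as its median and -1.9 kcal/mol to -0.2 kcal/mol as the span of eight in ten; this step belongs to those counted and lies within that span. Should a further step of the class come up, take 1.1 kcal/mol off its barrier in the gas phase to estimate the one in the conductor-like model of toluene; that estimate has a margin of 0.9 kcal/mol, the span's greatest distance from the median; such a margin leaves the continuum model's own error aside; the margin of this class is larger than half of its median shift (0.9 kcal/mol against 1.1 kcal/mol): in eight of ten counted steps the barrier shifts the same way, by -1.9 kcal/mol at one end and -0.2 kcal/mol at the other. Taking this step as the case, 47.8 kcal/mol less 1.1 kcal/mol is 46.7 kcal/mol, beside 46.9 kcal/mol computed in the conductor-like model of toluene, so that 0.2 kcal/mol lies between the two, inside the margin; the barrier in the gas phase, left as it is, lies 0.9 kcal/mol from the value computed in the conductor-like model of toluene.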